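Which bonds have to be made and broken, and between which named atoms, in `CC1(O)C[CH2:1][CH2:2][N:9]1N>>[H]/[C-:2]=[N+:9](\N)C(C)(O)C[CH3:1]`?

A carbon-hydrogen bond forms, a carbon-carbon bond breaks, a carbon-hydrogen bond breaks and a carbon-nitrogen single bond becomes a double bond: this pattern the step shares with the other members of its class, steps that start from one molecule, all from two public data sets, all recomputed at one level. The sorting looks at the changing bonds and at which of them share an atom, at nothing beyond in the molecule; the members hold up to 10 non-hydrogen atoms.

Take the bonds by their labels. C1-H2 forms, while C2-H2 and C2-C1 break, so H2 ends up on C1, the ring neighbour of its old carbon. C2-N9 rises to a double bond. Now look at what carries these changes. The reactant is a saturated five-membered ring of four carbons and one nitrogen, N9. Outside the ring, N9 carries an amino group. N9 has two ring neighbours: C2 on one side, and on the other a carbon bearing a methyl group and a hydroxyl group. One further methylene links that carbon to C1. C1 is a methylene as well, and so is C2, with H2 as one of its two hydrogens. At the saddle point, three of the four named atoms form a ring, and the remaining one lies outside it. In the product the five-membered ring is open: the carbon with the methyl and hydroxyl groups now bears an ethyl group, whose methyl end is C1 with the former H2 on it. C2 now bears one hydrogen and a formal negative charge, and N9 a formal positive charge.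

One level throughout, B3LYP-D3(BJ)/def2-SVP, gas phase, geometries and harmonic frequencies included; in this class one molecule passes through the saddle point; each barrier is taken from the minimum at the reactant end of the path. The energy that vibrations keep at absolute zero, the zero-point energy, differs between starting point and saddle point: that difference is added to the electronic barrier. This step's barrier is 67.6 kcal/mol in electronic energy and 62.6 kcal/mol with zero-point energy: a correction of -5.0 kcal/mol. 89 steps of the class are counted: their median correction is -5.0 kcal/mol, and four of five run from -5.6 kcal/mol to -4.2 kcal/mol; this step's correction lies inside that range. With 5.0 kcal/mol taken off, the electronic barrier met the barrier with zero-point energy within 0.8 kcal/mol in at least four of five counted steps; the same serves for a further step of the class. Here: 67.6 kcal/mol less 5.0 kcal/mol leaves 62.6 kcal/mol, against 62.6 kcal/mol computed: 0.0 kcal/mol apart, inside the margin.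

How often such an estimate holds was counted on some computed cases of the class; for further cases it may hold less often.

This step's electronic barrier is better taken from ωB97M-V/def2-TZVP, which on the same geometries gives 76.1 kcal/mol.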